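The forecaster pictured a three-centre arrangement on seeing the two structures. I want to retrace that before I look at any number.

I read the structures myself. The reactants are `[C-:4]#[O+:7]` and `N/[C:6](=N/O)[NH:2]O`. The product is `N/[C:6](=N/O)[C:4](=[O:7])[NH:2]O`. In the reactant C6 carries an amino group, a hydroxyimino group and N2. N2 carries a hydroxyl group and one hydrogen. In the product C4 sits between C6 and N2. So three bonds change. C4-C6 forms. N2-C4 forms. N2-C6 breaks. The three reacting atoms make a ring of three atoms at the saddle point.

Now the forecaster's reasoning. The forecaster thought that C4 could both give and take electron density. It reasoned that C4 would push its lone pair toward C6 while N2 would begin to donate into C4. The forecaster judged that the amino group, the hydroxyimino group and N2 would all feed density into C6, but was probably mistaken about the hydroxyimino group, which on balance draws density from that carbon. It reasoned that C6 should therefore be a poor target for a weak nucleophile. The forecaster argued that the hydroxyl group on N2 would pull density off the nitrogen and would make N2 a poorer donor toward C4. It thought that cutting N2-C6 would cost the carbon centre its conjugation at the transition state. The forecaster expected little stabilisation of charge without a surrounding medium. The forecaster concluded that the barrier should be high. The forecaster assumed that the product would offer too small a driving force to pull the transition state early. It expected a central transition state. It expected C4-C6 to be partly made there and N2-C6 to be visibly stretched.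

That is the forecast. I commit to it and turn to the calculation.

Geometry comes before energy. The saddle point shows lengths of 1.68 Å for C4-C6 and 1.69 Å for N2-C4 and 1.70 Å for N2-C6 at the transition state. I note the ring's two bonds to nitrogen: N2-C4 at the transition state, 1.69 Å, and N2-C6, 1.70 Å, are about the same.

Next I ask how far each bond has changed. A word on terms: by bond order is meant the Wiberg bond order in the IAO basis, by charge the IAO charge, at B3LYP-D3(BJ)/def2-SVP on the data set's geometries. For the two forming bonds the calculation gives C4-C6 with a bond order of 0.64 at the transition state and N2-C4 with a bond order of 0.68. For the breaking bond it gives N2-C6 with a bond order of 0.61. As shares of the change: C4-C6 has made 70% of its change in bond order, and N2-C4 has made 54% of its change in bond order. For the breaking bond, N2-C6 has made 45% of its change in bond order. Across the ring, on average the three forming and breaking bonds stand at 56% of their change in bond order. One bond remains, the carbon-oxygen bond. For it the calculation gives C4-O7 with a bond order of 1.99.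

Where does the charge sit? The calculation puts a charge of 0.22 e on C4, a charge of 0.29 e on C6 and a charge of -0.13 e on N2.

Now I need energies. A convention comes in here: what follows is electronic energy at B3LYP-D3/TZVP in the gas phase wherever nothing else is named, with each barrier counted from the separate reactants, each as the data set optimised it on its own. The saddle point and the energies, at B3LYP-D3/TZVP, come from the RGD1 data set, which assigned the saddle point to this reaction with a trained classifier and reports no path followed from it at a DFT level; ours, on the data set's geometries, are the bond orders and charges, at B3LYP-D3(BJ)/def2-SVP.

How high is the climb? The calculation gives a barrier of 63.0 kcal/mol in electronic energy at B3LYP-D3/TZVP in the gas phase (above the separate reactants, each as the data set optimised it on its own). What does the product side return? The calculation gives a reaction energy in electronic energy at B3LYP-D3/TZVP in the gas phase (between the molecules of the two sides, each as the data set optimised it on its own) that comes to -12.1 kcal/mol. For the way back it gives a reverse barrier in electronic energy at B3LYP-D3/TZVP in the gas phase (above the product as the data set optimised it on its own) that comes to 75.0 kcal/mol.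

Now I go item by item. On the position of the saddle point: the blind forecast that the transition state would be central holds: the saddle point is central. On the forming carbon-carbon bond: the blind forecast of 1.95 Å for C4-C6 at the transition state is 0.27 Å longer than the calculated value. On the breaking bond: the forecast of 1.80 Å for N2-C6 is 0.10 Å longer than the calculated value and counts as a hit. On the barrier: the blind forecast of 48.0 kcal/mol for the barrier in electronic energy at B3LYP-D3/TZVP in the gas phase (above the separate reactants, each as the data set optimised it on its own) lies 15.0 kcal/mol under the calculated value.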